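`OC1[CH2:4][CH:7]1[OH:9].O=[C:6]=[NH:8]`

What has to happen to the bonds? C4-C6 forms and N8-H9 forms, while C4-C7 breaks and O9-H9 breaks. That can be read from the labelled reaction `OC1[CH2:4][CH:7]1[OH:9].O=[C:6]=[NH:8]>>O=[C:6]([NH2:8])[CH2:4]C(O)[CH:7]=[O:9]`. In `OC1[CH2:4][CH:7]1[OH:9]` the carbons C4 and C7 are neighbours in a ring of three carbons, and C7 carries the hydroxyl group whose hydrogen is H9. The partner `[NH:8]=[C:6]=O` offers its carbon C6 to C4 and its nitrogen N8 to H9. In the open-chain product `[NH2:8][C:6](=O)[CH2:4]C(O)[CH:7]=[O:9]`, C7-O9 rises to a double bond, and C6-N8 drops to a single bond. At the saddle point the reacting atoms form a ring of six atoms: H9, O9, C7, C4, C6 and N8.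

Where do the structures come from? The saddle point and the minima on both sides were optimised at B3LYP-D3(BJ)/def2-SVP; every other level is a single point on those structures.

What is still open? How high is the barrier at the level of the optimisation? What do the other two levels give for the same structures? By how much does each differ from the level of the optimisation?

Before any number can be read, its convention has to be known: energies are given in electronic energy at B3LYP-D3(BJ)/def2-SVP in the gas phase, unless something else is named, and a barrier is counted from the separated molecules. For the height of the step, the answer is that with the saddle point and the minima on both sides kept as optimised at B3LYP-D3(BJ)/def2-SVP, the barrier in electronic energy above the separated molecules in the gas phase comes to 38.4 kcal/mol at B3LYP-D3(BJ)/def2-SVP, 43.6 kcal/mol at B3LYP/def2-SVP and 44.9 kcal/mol at M06-2X/def2-TZVP.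

Now the differences, in the same order of levels. For the first of the single points, set against B3LYP-D3(BJ)/def2-SVP, B3LYP/def2-SVP//B3LYP-D3(BJ)/def2-SVP raises the barrier, counted from the separated molecules, by 5.2 kcal/mol, both in electronic energy in the gas phase. For the second, set against B3LYP-D3(BJ)/def2-SVP, M06-2X/def2-TZVP//B3LYP-D3(BJ)/def2-SVP raises the barrier, counted from the separated molecules, by 6.5 kcal/mol, both in electronic energy in the gas phase.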